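Which bonds have to change in `CCC[C:3](=[O:4])[CH2:8][SiH:1](C)C>>CCC[C:3]([O:4][SiH:1](C)C)=[CH2:8]`?

Si1-O4 has to be made and Si1-C8 has to be broken. As drawn, from left to right, this step is a 1,3-shift of a silyl group from carbon to oxygen. Take the left side of the drawing to begin with. It is a ketone: C3 is the carbonyl carbon, doubly bonded to O4, and it carries a propyl chain and the methylene carbon C8. C8 has two hydrogens and is bonded to Si1, and Si1 bears two methyl groups and one hydrogen. On the right side stands a silyl enol ether. C3-O4 drops to a single bond. C8-C3 rises to a double bond. C8 is now a terminal methylene, and O4 is an ether oxygen between C3 and Si1.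

Electronic energies in the gas phase are used throughout; the geometries come from B3LYP-D3(BJ)/def2-SVP and stay the same at both levels; reaction energies are differences between the reactant and the product, each at its lowest located minimum. This step's reaction energy is -6.7 kcal/mol at B3LYP-D3(BJ)/def2-SVP and -8.7 kcal/mol at ωB97M-V/def2-TZVP: the reaction energy shifts by -2.0 kcal/mol. Over 203 counted steps of this class, the same change of level shifts the reaction energy by -1.8 kcal/mol in the median, by -2.6 kcal/mol to -0.4 kcal/mol in eight of ten; among those counted, this step lies inside that span. Given a further step of the class, the class's rule gives its reaction energy at ωB97M-V/def2-TZVP as the one at B3LYP-D3(BJ)/def2-SVP less 1.8 kcal/mol, usually to within 1.4 kcal/mol (how far the span above reaches from its median); the margin is on the shift between the two levels alone, not on how accurate either level is. Worked on this step, -6.7 kcal/mol less 1.8 kcal/mol makes -8.5 kcal/mol, against -8.7 kcal/mol at ωB97M-V/def2-TZVP; 0.2 kcal/mol apart, inside the margin.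

How often such an estimate holds was counted on some computed cases of the class; for further cases it may hold less often.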